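The forecaster could see the structures, the bonds that change, the level and the medium, and it could see no number of the calculation. The step before it is `CO[C:10]1=[CH:11][C@@H:1]2[O:5][C:7](=O)[C@H:4]1[C:9](C)=[C:8]2C=O>>CO[c:10]1[cH:11][cH:1][c:8](C=O)[c:9](C)[cH:4]1.O=[C:7]=[O:5]`. The step drawn here, read from left to right, is a retro-Diels-Alder loss of carbon dioxide from the bicyclic adduct of a 2-pyrone and an alkyne.

What does the drawing hold? The reactant has a carbocycle of six ring atoms, bridged by a lactone unit. C1 carries the lactone oxygen O5 and C4 carries the carbonyl carbon C7, so the bridge runs from C1 through O5 and C7 to C4. Two bonds break, C4-C7 and C1-O5, and the bridge leaves as carbon dioxide. C11 stands next to C1 and is doubly bonded to C10, which bears the methoxy group. C9 stands next to C4, bears a methyl group and is doubly bonded to C8, which bears the formyl group and is bonded to C1. The carbocycle ends as the benzene ring of `COc1ccc(C=O)c(C)c1`.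

What look should the transition state have? The forecaster reasoned that a benzene ring and a very stable small molecule would give a large driving force. It reasoned that the two bonds would be only moderately stretched. It concluded that the transition state would be central.

Which bond should stretch further? The forecaster expected the two bonds to break out of unison. The forecaster reasoned that stretching C1-O5 would place positive charge on C1. That charge should spread through C11 onto C10 and should find support in the lone pairs of the methoxy oxygen. The departing oxygen should carry negative charge well within its carboxylate-like unit. The forecaster therefore expected C1-O5 to be the longer bond at the transition state. It judged that C4-C7 would get less help from its neighbours and would lag a little.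

How high should the barrier be? The forecaster thought that a step giving off carbon dioxide and gaining a benzene ring would be accessible on gentle heating. It assumed that the methoxy and formyl groups together would lower the barrier somewhat.

Now the energies. For these, the level is ωB97M-V/def2-TZVP//B3LYP-D3(BJ)/def2-SVP in the gas phase and the energies are given in electronic energy, unless something else is named; a barrier is counted from the reactant at its lowest located minimum. Between the two ends of the step, the calculation arrives at a reaction energy in electronic energy between the separate, relaxed molecules of the two sides at ωB97M-V/def2-TZVP//B3LYP-D3(BJ)/def2-SVP in the gas phase that comes to -40.0 kcal/mol. The path crosses a barrier of 18.5 kcal/mol in electronic energy above the reactant at its lowest located minimum at ωB97M-V/def2-TZVP//B3LYP-D3(BJ)/def2-SVP in the gas phase. The blind forecast of 27.0 kcal/mol for the barrier in electronic energy above the reactant at its lowest located minimum at ωB97M-V/def2-TZVP//B3LYP-D3(BJ)/def2-SVP in the gas phase came out 8.5 kcal/mol too high.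

What lengths do the two breaking bonds reach? For the carbon-carbon bond, the path goes from a C4-C7 distance of 1.55 Å at the reactant end of the path to a C4-C7 distance of 1.72 Å at the transition state. The forecast of 2.05 Å for C4-C7 came out 0.33 Å too long. For the carbon-oxygen bond, the path goes from a C1-O5 distance of 1.47 Å at the reactant end of the path to a C1-O5 distance of 1.94 Å at the transition state. The forecast of 2.20 Å for C1-O5 came out 0.26 Å too long.

Where on the path does the transition state lie? By bond order is meant the Wiberg bond order in the IAO basis, by charge the IAO charge, at B3LYP-D3(BJ)/def2-SVP. The bond order of C4-C7 at the transition state, 0.68, is larger than that of C1-O5, 0.44. Around the carbocycle stand a bond order of 1.55 for C10-C11 at the transition state, a bond order of 1.55 for C9-C8 and a bond order of 1.22 for C11-C1. In the departing unit, the optimised structure has a bond order of 1.40 for O5-C7. The path has a single stage, and along the path C1-O5 changes before C4-C7. C4-C7 stands at 24% of its change in bond order at the transition state, and C1-O5 stands at 50% of its change in bond order. The two breaking bonds have made 37% of their change in bond order on average. The step has a synchronicity of 0.65 at the transition state. The blind forecast that the transition state would be central does not hold: the saddle point is early.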